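Question: for the ring closure `C=[C:4](/[CH:6]=[CH:3]\C)[NH:9]N>>C=[C:4]1[CH-:6][C@@H:3](C)[N@H+:9]1N`, what would one forecast from the structures alone for the barrier, the N9-C3 distance and the position of the transition state, and what does the calculation return?

The forecaster could see the two drawn structures, the list of bonds that change, and the level and medium of the calculation. It could see no energy, no distance and no bond order.

The structures themselves say this. The reactant `C=[C:4](/[CH:6]=[CH:3]\C)[NH:9]N` is an open chain without formal charges. N9 carries a hydrogen and an amino group and is bonded to C4. C4 carries an exocyclic methylene group and is bonded to C6, and C6 is drawn with a double bond to C3, which bears a methyl group. In the product `C=[C:4]1[CH-:6][C@@H:3](C)[N@H+:9]1N` the bond N9-C3 forms and no bond breaks. The ring that closes has four atoms: N9, C4, C6 and C3. N9 is drawn with a positive formal charge and C6 with a negative one.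

The forecaster reasoned that the lone pair on N9 attacks C3 while C6 takes up the displaced electron pair. It expected a four-membered ring to be costly to close. The forecaster argued that the chain would have to give up its conjugation on the way to the ring. It thought that the negative charge on C6 would find only weak support from the neighbouring exocyclic alkene, and that no surrounding medium would hold the separated charges. The forecaster concluded that the barrier should be very large. The forecaster judged the charged product to lie high above the neutral reactant, so it expected a transition state close to the product in shape. It expected the ring to be almost closed there, with N9-C3 only somewhat longer than an ordinary carbon-nitrogen single bond.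

Now the calculation. On the course of the path, along the path the bonds change in one stage. The saddle point has a single imaginary frequency of 541i cm-1. For the geometry, the calculation gives an N9-C3 distance of 1.83 Å at the transition state, to be set beside an N9-C3 distance of 1.56 Å at the product end of the path. On the meaning of the electronic measures, the bond orders are of Wiberg's kind, in the IAO basis and the charges are IAO charges, at B3LYP-D3(BJ)/def2-SVP. The calculation gives an N9-C3 bond order of 0.60 at the transition state, alongside a C6-C3 bond order of 1.23 and a C4-C6 bond order of 1.31. As a measure of progress, N9-C3 has made 69% of its change in bond order. The charge on the attacking atom is traced by N9 with a charge of -0.24 e at the reactant end of the path and N9 with a charge of -0.09 e at the transition state. The attacked carbon appears as C3 with a charge of -0.13 e at the reactant end of the path and C3 with a charge of 0.05 e at the transition state.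

For the energies, energies are given in electronic energy at ωB97M-V/def2-TZVP//B3LYP-D3(BJ)/def2-SVP in the gas phase, unless something else is named, and a barrier is counted from the minimum at the reactant end of the path. The calculation gives a 66.1 kcal/mol barrier in electronic energy above the minimum at the reactant end of the path at ωB97M-V/def2-TZVP//B3LYP-D3(BJ)/def2-SVP in the gas phase. For the whole step it gives a reaction energy of 55.6 kcal/mol in electronic energy between the minima at the two ends of the path at ωB97M-V/def2-TZVP//B3LYP-D3(BJ)/def2-SVP in the gas phase.

The verdicts follow, item by item. On the position along the path, the blind forecast that the transition state would be late holds: this is a late transition state. On the length of the new bond, the blind forecast of 1.75 Å for N9-C3 at the transition state came out 0.08 Å too short, which counts as a hit. On the height of the climb, the blind forecast of 48.0 kcal/mol for the barrier in electronic energy above the minimum at the reactant end of the path at ωB97M-V/def2-TZVP//B3LYP-D3(BJ)/def2-SVP in the gas phase came out 18.1 kcal/mol too low.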